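`CC[C:4](=[O:5])/[C:2](c1ccoc1)=[C:9](/C)[O:7][C:3](C)=O>>CC/[C:4]([O:5][C:3](C)=O)=[C:2](\c1ccoc1)[C:9](C)=[O:7]`

`CC[C:4](=[O:5])/[C:2](C(F)(F)F)=[C:9](/C)[O:7][C:3](C)=O>>CC/[C:4]([O:5][C:3](C)=O)=[C:2](\C(F)(F)F)[C:9](C)=[O:7]`

One class holds both reactions shown: taken from left to right as drawn, either one is a 1,5-shift of an acyl group between the two oxygens of an enol ester of a 1,3-dicarbonyl compound.

Same in both the 3-furyl member and the trifluoromethyl member: a carbon chain C4, C2, C9 with an ethyl group on C4 and a methyl group on C9, plus an acetyl group whose carbonyl carbon is C3. On the left-hand side of each reaction, C4 is the ketone carbon with O5 as its carbonyl oxygen, and the ester oxygen O7 stands on C9, bonded to C3. On the right-hand side the two ends have swapped jobs: C9 is the ketone carbon with O7 as its carbonyl oxygen, and O5 is the ester oxygen on C4.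

The bonds, once for both: the right-hand side has O5-C3, which the left-hand side lacks, and O7-C3 is gone. C4-C2 rises to a double bond and C9-O7 rises to a double bond; O5-C4 drops to a single bond and C2-C9 drops to a single bond.

The one group that differs is the group on C2: a furan ring bonded through a ring carbon in the 3-furyl member, a carbon bearing three fluorines in the trifluoromethyl member. On both sides it is on C2, and C2 is itself an atom whose bonds change, the middle carbon between C4 and C9. From C2, O5 and O7 each lie two bonds away, and C3 lies three bonds away on each side.

Lower means more negative or less positive, and a lower member is named only where the two differ by more than 1.0 kcal/mol; the four reaction energies are computed at B3LYP-D3(BJ)/def2-SVP for the gas phase; neither kind of energy has structures of its own: structures and harmonic frequencies are those of B3LYP-D3(BJ)/def2-SVP; either member's reaction energy is a difference between the reactant and the product, each at its lowest located minimum: right-hand side less left-hand side; a molecule's zero-point-corrected energy takes in, beside the electronic energy, the energy that its harmonic vibrations keep at absolute zero.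

The 3-furyl member has a reaction energy of 0.1 kcal/mol in electronic energy, the trifluoromethyl member one of 1.2 kcal/mol: a difference of 1.1 kcal/mol, and the 3-furyl member lies lower.

In the zero-point-corrected energy the 3-furyl member shows a reaction energy of 0.4 kcal/mol, the trifluoromethyl member one of 1.3 kcal/mol; the two differ by 0.9 kcal/mol: too close to call.

The difference, the trifluoromethyl member's reaction energy less the 3-furyl member's, is what a formal exchange would cost or give: the trifluoromethyl member's reaction forwards together with the 3-furyl member's backwards.

On going from electronic energy to the zero-point-corrected energy the reaction energy of the 3-furyl member shifts by +0.3 kcal/mol, the one of the trifluoromethyl member by +0.1 kcal/mol; the difference was +1.1 kcal/mol and becomes +0.9 kcal/mol: a change of 0.2 kcal/mol.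

From 224 reactions of this class 294 pairs were formed and counted: signs aside, the median is 0.3 kcal/mol for a reaction energy's shift and 0.1 kcal/mol for a difference's change, and 0.3 kcal/mol bounds the change in eight pairs out of ten; 76 pairs can be ranked in electronic energy, and in the zero-point-corrected energy the ranking is unchanged in 69, reversed in none and lost, as too close, in 7; this pair was itself counted.

If the pair is a new one of this class, the difference in electronic energy is kept as the estimate in the zero-point-corrected energy, with 0.3 kcal/mol either way covering eight cases out of ten; the ranking is kept in 69 of 76 ranked pairs; one reaction energy alone shifts by 0.3 kcal/mol in the median, at least double the 0.1 kcal/mol of a difference; what is measured is the change of the kind of energy, not the error of the harmonic treatment.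

This pair's own difference changes by 0.2 kcal/mol between the two settings, within the rule's 0.3 kcal/mol; the ranking that can be given in electronic energy, with the 3-furyl member lower, is too close to call in the zero-point-corrected energy.

How often such an estimate holds was counted on some computed cases of the class; for further cases it may hold less often.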